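Question: for the rearrangement `C=[C:7](O)[C:4](=O)/[C:5](C)=[CH:1]\O>>C=[C:7](O)[C:5]1(C)[C:4](=O)[CH:1]1O`, what would one forecast from the structures alone for the barrier, for two of the changing bond lengths and for the position of the transition state, and what does the calculation give?

The forecaster pictured the step as a skeletal rearrangement in which a vinyl group shifts while a three-membered ring closes. It reasoned, mistakenly, that the hydroxyl group on C1 should make C1 the nucleophilic end of its double bond (in an enol that end is the far carbon, here C5), so that C1 could reach the carbonyl carbon C4. It thought that C5 would then turn electron-poor and would draw C7 over from C4. The forecaster argued that the product should lie above the reactant, since a conjugated chain would be exchanged for a small ring whose carbonyl group would stand apart from the vinyl group. The forecaster inferred that the transition state should be late. It expected the ring bond from C4 to C1 to be fairly short there, and it expected the bond from C4 to C7 to be considerably stretched. The forecaster judged that closing a three-membered ring while cleaving a carbon-carbon bond should be costly, so that the barrier should be high.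

Now the structures as drawn. In the reactant `C=[C:7](O)[C:4](=O)/[C:5](C)=[CH:1]\O` the carbonyl carbon C4 is bonded to C7 and to C5, and C5, which bears the methyl group, is doubly bonded to C1, which bears a hydroxyl group. In the product `C=[C:7](O)[C:5]1(C)[C:4](=O)[CH:1]1O` the atoms C5, C4 and C1 make up a three-membered ring, and C7 is attached to C5. Between the two pictures C4-C1 forms, C7-C5 forms and C4-C7 breaks. C5-C1 drops to a single bond. The four reacting atoms C1, C4, C5 and C7 form a four-membered ring at the saddle point.

For the geometry of that ring, the calculation gives lengths of 2.40 Å for C4-C1 and 1.95 Å for C7-C5 and 2.03 Å for C4-C7 at the transition state. A word on definitions comes next: by bond order is meant the Wiberg bond order in the IAO basis, by charge the IAO charge, at B3LYP-D3(BJ)/def2-SVP on the data set's geometries. On how much each bond has changed: C4-C1 stands at 21% of its change in bond order at the transition state, C7-C5 stands at 42% of its change in bond order, and C4-C7 stands at 64% of its change in bond order. The calculation also gives C5-C1 with a bond order of 1.32. For the three bonds as a group, the three forming and breaking bonds have made 42% of their change in bond order on average. The charges found at the two ring-closing atoms are 0.38 e on C4 and -0.17 e on C1.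

The question of height remains, and it needs a convention: what follows is electronic energy at B3LYP-D3/TZVP in the gas phase wherever nothing else is named, with each barrier counted from the reactant as the data set optimised it on its own. The saddle point and the energies, at B3LYP-D3/TZVP, come from the RGD1 data set, which assigned the saddle point to this reaction with a trained classifier and reports no path followed from it at a DFT level; ours, on the data set's geometries, are the bond orders and charges, at B3LYP-D3(BJ)/def2-SVP. For the forward direction the calculation gives a 101.2 kcal/mol barrier in electronic energy at B3LYP-D3/TZVP in the gas phase (above the reactant as the data set optimised it on its own). Between the two sides it gives a reaction energy of 39.2 kcal/mol in electronic energy at B3LYP-D3/TZVP in the gas phase (between the molecules of the two sides, each as the data set optimised it on its own). For the back reaction it gives a reverse barrier in electronic energy at B3LYP-D3/TZVP in the gas phase (above the product as the data set optimised it on its own) that comes to 61.9 kcal/mol.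

The verdicts go item by item. On the barrier: the blind forecast of 40.0 kcal/mol for the barrier in electronic energy at B3LYP-D3/TZVP in the gas phase (above the reactant as the data set optimised it on its own) was 61.2 kcal/mol too low. On the position of the transition state: the blind forecast that the transition state would be late does not hold: this is a central transition state. On the ring-closing bond: the blind forecast of 1.80 Å for C4-C1 at the transition state was 0.60 Å too short. On the breaking bond: the forecast of 2.00 Å for C4-C7 was 0.03 Å too short, which counts as a hit.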